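The tetrazole `C[n:6]1[n:1][n:3][c:7](-c2ccc(-c3ccccc3F)o2)[n:8]1` bears a methyl group on N6 and a furan ring on C7. The reaction as drawn is `C[n:6]1[n:1][n:3][c:7](-c2ccc(-c3ccccc3F)o2)[n:8]1>>C[N-:6][N+:8]#[C:7]c1ccc(-c2ccccc2F)o1.[N:1]#[N:3]`. The step drawn here, read from left to right, is a loss of dinitrogen from a 2-substituted tetrazole to a nitrile imine. The five-membered ring of the reactant holds four nitrogen atoms and one carbon atom, in the sequence N6, N1, N3, C7, N8, and N8 closes back onto N6. The furan ring is joined to C7 through one of the two carbons next to its oxygen, and the other such carbon carries a benzene ring with a fluorine atom ortho to the bond between the two rings. C7 has no hydrogen, and N6 has the methyl carbon as its only partner outside the ring. Two bonds break, C7-N3 and N6-N1, and each is a bond of the tetrazole ring. The atoms N1 and N3 make up the dinitrogen `[N:1]#[N:3]`, drawn with a triple bond N1-N3. The atoms N6, N8 and C7 make up the open chain of `C[N-:6][N+:8]#[C:7]c1ccc(-c2ccccc2F)o1`, in which N6 is bonded to N8 and N8 to C7. C7-N8 is drawn there as a triple bond, with C7 bonded otherwise to the furan ring alone. N6 carries a formal negative charge and N8 a formal positive charge, while the reactant is drawn with no formal charges. No bond is drawn in the products between atoms that are unbonded in the reactant. The structures are the gas-phase ones throughout, and a solvent model is laid on them in single-point calculations; as its zero a barrier has the reactant at its lowest located minimum; one level serves throughout, B3LYP-D3(BJ)/def2-SVP, and the energies are electronic. This step has a barrier of 43.6 kcal/mol in the gas phase and one of 47.1 kcal/mol in a conductor-like polarizable continuum model of acetonitrile; the shift with the change of medium is +3.5 kcal/mol. Looking at all 274 counted steps of this class, the barrier shifts by a median of +3.0 kcal/mol, in eight of ten steps by +1.0 kcal/mol to +3.6 kcal/mol; this step, itself counted, lies within that span. As for a further step of this class, to get the barrier in the conductor-like model of acetonitrile, add 3.0 kcal/mol to the one in the gas phase, the margin being 2.0 kcal/mol, the farthest that the span runs from its median; the margin is on the shift alone, not on how true the continuum model is; the margin of this class is larger than half of its median shift (2.0 kcal/mol against 3.0 kcal/mol): in eight of ten counted steps the barrier shifts the same way, by +1.0 kcal/mol at one end and +3.6 kcal/mol at the other. Taking this step as the case, 43.6 kcal/mol plus 3.0 kcal/mol is 46.6 kcal/mol; the barrier computed in the conductor-like model of acetonitrile is 47.1 kcal/mol, so that 0.5 kcal/mol lies between the two, inside the margin; with nothing added the gap would be 3.5 kcal/mol.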